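The trifluoroacetyl member: `C/[N:3]=[N+:9](\C)[N-:4]C(=O)C(F)(F)F.c1coc([C:6]#[CH:8])c1>>C[N:3]1[N:9](C)[N:4](C(=O)C(F)(F)F)[C:6](c2ccco2)=[CH:8]1`

The acetyl member: `CC(=O)[N-:4]/[N+:9](C)=[N:3]/C.c1coc([C:6]#[CH:8])c1>>CC(=O)[N:4]1[N:9](C)[N:3](C)[CH:8]=[C:6]1c1ccco1`

One class holds both reactions shown: taken from left to right as drawn, either one is a 1,3-dipolar cycloaddition of an azimine to an alkyne.

One group is swapped: the trifluoroacetyl member has a trifluoroacetyl group on N4, and the acetyl member has an acetyl group there. That means three fluorines in the trifluoroacetyl member and three hydrogens in the acetyl member, all on the outer carbon of the group. Left-hand side of both: the azimine chain N3, N9, N4, with a double bond between N3 and N9, a formal plus on N9 and a formal minus on N4. N3 and N9 each carry a methyl group, and N4 carries the swapped group. Its partner is an alkyne with C6 triple-bonded to C8; C6 bears a furan ring, joined through the ring carbon next to the oxygen, and C8 bears a hydrogen. Right-hand side of both: one neutral molecule containing a five-membered ring of N3, N9, N4, C6 and C8. Two bonds are new: N3-C8 forms and N4-C6 forms. N3-N9 drops to a single bond, and C8-C6 drops to a double bond. Nothing breaks as drawn. Position of the swapped group: on the left, its carbonyl carbon is bonded directly to N4, the negative end of the chain. On the right, it sits on N4 as a ring atom, between N9 and C6. The fluorines or hydrogens themselves are further off, on the carbon beyond the carbonyl carbon.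

The four reaction energies are electronic energies, computed for the gas phase; both reaction energies are defined alike: the difference between the separate, relaxed molecules of the two sides, with the left-hand side subtracted; a difference of 1.0 kcal/mol or less is too close to call; above that, the lower reaction energy is the more negative or less positive one; the same structures, those optimised at B3LYP-D3(BJ)/def2-SVP, are used at both levels.

The reaction energies at M06-2X/def2-TZVP are -59.3 kcal/mol (the trifluoroacetyl member) and -62.3 kcal/mol (the acetyl member): a difference of 3.0 kcal/mol, and the acetyl member lies lower.

At ωB97M-V/def2-TZVP the trifluoroacetyl member shows a reaction energy of -62.1 kcal/mol, the acetyl member one of -65.0 kcal/mol; the difference comes to 2.9 kcal/mol, and the lower value belongs to the acetyl member.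

On paper, the acetyl member's reaction forwards and the trifluoroacetyl member's backwards add up to an exchange, whose energy is the acetyl member's reaction energy less the trifluoroacetyl member's.

The trifluoroacetyl member's reaction energy shifts by -2.8 kcal/mol between M06-2X/def2-TZVP and ωB97M-V/def2-TZVP; the acetyl member's shifts by -2.7 kcal/mol; the difference reads -3.0 kcal/mol at M06-2X/def2-TZVP and -2.9 kcal/mol at ωB97M-V/def2-TZVP and so changes by 0.1 kcal/mol.

The count for this class covers 570 pairs built from 377 reactions: a reaction energy shifts by 2.8 kcal/mol in the median, a difference by 0.3 kcal/mol (sizes only); eight in ten differences change by 0.7 kcal/mol at most; ranking is possible at M06-2X/def2-TZVP for 473 pairs: at ωB97M-V/def2-TZVP the ranking comes out the same in 444, opposite in none, too close to call in 29; this pair was itself counted.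

If the pair is a new one of this class, carry the difference at M06-2X/def2-TZVP over unchanged; eight times out of ten the difference at ωB97M-V/def2-TZVP lies within 0.7 kcal/mol of that; of the 473 ranked pairs the ranking survives in 444; for a single reaction energy the median shift is 2.8 kcal/mol, two times the difference's 0.3 kcal/mol or more; the accuracy of either level is not what these counts test.

This pair: a change of 0.1 kcal/mol in the difference, within the 0.7 kcal/mol that covers eight pairs in ten; the ranking is the same both times: the acetyl member lies lower at M06-2X/def2-TZVP and at ωB97M-V/def2-TZVP.

How often such an estimate holds was counted on some computed cases of the class; for further cases it may hold less often.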